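Question: which bonds are new and which are gone in the step `CCOC(=O)[C:7]#[N+:6][O-:4].CC[C:1]#[C:5]C>>CCOC(=O)[c:7]1[n:6][o:4][c:1](CC)[c:5]1C`, and what sits at its reacting atoms?

The ethyl ester group sits on C7 of `CCOC(=O)[C:7]#[N+:6][O-:4]`, the carbon end of the chain C7, N6, O4, in which N6 bears a formal plus charge and O4 a formal minus charge. In `C[C:5]#[C:1]CC`, C1 bears an ethyl group and C5 a methyl group, and neither alkyne carbon bears a hydrogen. The step drawn here, read from left to right, is a 1,3-dipolar cycloaddition of a nitrile oxide to an alkyne.

The two molecules on the left become the one molecule `CCOC(=O)[c:7]1[n:6][o:4][c:1](CC)[c:5]1C` on the right, a neutral compound with a five-membered ring of O4, N6, C7, C5 and C1. Two bonds form. C7-C5 joins the carbon with the ester group to the alkyne carbon with the methyl group, and O4-C1 joins the oxygen to the alkyne carbon with the ethyl group. O4, a terminal atom on the left, is a ring atom with two bonds on the right. No bond between two atoms is gone entirely. In a Kekulé drawing of the ring, C7-N6, triple on the left, drops to a double bond, and C5-C1, also triple on the left, drops to a double bond. The formal charges on N6 and O4 are absent on the right.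

Energies, geometries and harmonic frequencies alike come from B3LYP-D3(BJ)/def2-SVP, gas phase; both reaction energies are taken between the separate, relaxed molecules of the two sides, the reactant side's energy being taken off the product side's; the class is one in which two molecules become one; free energies are for ideal gases at 298.15 K, each species at 1 atm. A correction of +20.2 kcal/mol leads from this step's reaction energy of -83.2 kcal/mol in electronic energy to -63.0 kcal/mol in free energy. By itself the entropy term is +17.3 kcal/mol: of two molecules' translation and rotation only one molecule's is left in the product; beside the entropy term stands +2.9 kcal/mol of zero-point energy and thermal enthalpy. Class aside, over 22,021 computed steps in which two molecules become one, none larger than 28 non-hydrogen atoms, the middle one of the corrections is +18.1 kcal/mol; four in five stay between +16.1 kcal/mol and +19.7 kcal/mol; a step of an unknown class can go by this: add 18.1 kcal/mol to its electronic reaction energy, give or take 2.0 kcal/mol. The margin is too narrow for some kinds of joining, though, whose correction is only about 15 kcal/mol. Among 231 counted steps of this class the median correction is +18.6 kcal/mol; +17.1 kcal/mol to +20.4 kcal/mol holds four in five; the step told here stands inside that range. The reaction energy in free energy of a further step of this class is estimated by its electronic reaction energy plus 18.6 kcal/mol, the margin being 1.8 kcal/mol, as far as that range reaches from the median; neither margin says how accurate a reaction energy is at this level: each measures the spread of the correction. Here the rule by the count of molecules yields -65.1 kcal/mol and the calculation -63.0 kcal/mol: a gap of 2.1 kcal/mol, outside that rule's margin of 2.0 kcal/mol. With the class's median instead, -83.2 kcal/mol plus 18.6 kcal/mol makes -64.6 kcal/mol, 1.6 kcal/mol away from the computed -63.0 kcal/mol, inside the class's margin of 1.8 kcal/mol; the nearer estimate is the class's.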